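Let us start at the reactant end, with everything still bonded as drawn. On the board we have `C[C@@:3](C(F)F)([CH2:1][CH:4]=[CH2:7])[CH:5]=[CH2:9]`. C3 is the quaternary carbon: it carries a methyl group, a difluoromethyl group, the allyl arm that begins at C1, and the vinyl arm that begins at C5. Walk along the allyl arm and we pass C1, then C4, then the terminal methylene C7. Walk along the vinyl arm and we pass C5, then the terminal methylene C9. The product we are heading for is `C/[C:3](C(F)F)=[CH:5]/[CH2:9][CH2:7][CH:4]=[CH2:1]`.

Comparing the two drawings, we read off what has to happen. C7-C9 forms between the two terminal methylene carbons. C1-C3 breaks, and the allyl arm leaves the quaternary carbon. C4-C1 rises to a double bond and C3-C5 rises to a double bond. C7-C4 drops to a single bond and C5-C9 drops to a single bond. The six labelled carbons, C3, C1, C4, C7, C9 and C5, are the reacting atoms, and at the transition state they form a ring of six atoms with a chair shape.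

What do we want to know? Where along the path does the transition state lie? How far apart are C7 and C9 there, and how far apart are C1 and C3? How high is the barrier? And do the bonds change in a single sweep, or in separate episodes?

We need two conventions on the board. For what follows, by bond order is meant the Wiberg bond order in the IAO basis. Also, energies are given in electronic energy at B3LYP-D3(BJ)/def2-SVP in the gas phase, unless something else is named, and a barrier is counted from the minimum at the reactant end of the path.

Now we walk the path. We look at the start of the stretch, and we keep our eyes on the gap between the two methylene ends and on the bond that holds C1 to the quaternary carbon. In the calculation, at 2% of the stretch of the path in which the bonds change the electronic energy at B3LYP-D3(BJ)/def2-SVP in the gas phase is 10.1 kcal/mol above the minimum at the reactant end of the path, with C7-C9 at 2.62 Å (bond order 0.05), C1-C3 at 1.62 Å (0.90).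

Next we move on to the top of the profile and ask where it sits. According to the computed path, the transition state lies at 52% of the stretch of the path in which the bonds change. We look at the same two contacts again, the one across the open ends and the one at the quaternary carbon: at 52% of the stretch of the path in which the bonds change the electronic energy at B3LYP-D3(BJ)/def2-SVP in the gas phase is 30.4 kcal/mol above the minimum at the reactant end of the path, with C7-C9 at 2.12 Å (bond order 0.44), C1-C3 at 2.11 Å (0.45).

How does that position look when we judge it by the bonds themselves? Here judged by how far the bond changes have come, the transition state is central. And on the question of sweeps or episodes, along the path the bonds change in one stage.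

For each of the two sigma bonds we can also ask where its own midpoint falls. For the new bond, C7-C9 reaches half of its change at 55% of the stretch of the path in which the bonds change. For the old one, C1-C3 reaches half of its change at 49% of that stretch.

That leaves the height. The path itself yields a barrier in electronic energy above the minimum at the reactant end of the path at B3LYP-D3(BJ)/def2-SVP in the gas phase that comes to 30.4 kcal/mol. On the same geometries, the single-point energies give a barrier in electronic energy above the minimum at the reactant end of the path at ωB97M-V/def2-TZVP//B3LYP-D3(BJ)/def2-SVP in the gas phase that comes to 36.6 kcal/mol.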